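In the step `O=C1CC[N+:7](=[CH2:4])[N-:5]1.CO[CH:6]=[CH2:8]>>CO[C@H:6]1[N:5]2C(=O)CC[N:7]2[CH2:4][CH2:8]1`, the groups at the reacting atoms can be read straight from the drawing: a carbonyl group stands next to N5, and a methoxy group stands on C6. The step drawn here, read from left to right, is a 1,3-dipolar cycloaddition of an azomethine imine to an alkene. The azomethine imine `[CH2:4]=[N+:7]1CCC(=O)[N-:5]1` is a five-membered ring of two adjacent nitrogens, a carbonyl carbon and two methylene carbons. N7 carries the positive formal charge and a double bond to the exocyclic methylene carbon C4, while N5 carries the negative formal charge. In the alkene `[CH2:8]=[CH:6]OC`, C8 is a methylene end with two hydrogens, and C6 bears one hydrogen besides its methoxy group. On the way to the product `CO[C@@H:6]1[CH2:8][CH2:4][N:7]2CCC(=O)[N:5]12`, C4-C8 forms between the two methylene carbons, and N5-C6 forms between the anionic nitrogen and the methoxy-bearing carbon. C4-N7 drops to a single bond, and C8-C6 drops to a single bond. The product carries no formal charges. Its atoms C6, N5, N7, C4 and C8 make up a new five-membered ring, fused to the old one along the bond between the two nitrogens, and C6 is drawn as a stereocentre. As its zero a barrier has the separated molecules; no structure was relaxed in a solvent model: each such model acts on the gas-phase geometries as they are; the barriers told here are electronic energies, all at B3LYP-D3(BJ)/def2-SVP. This step has a barrier of 3.7 kcal/mol in the gas phase and one of 8.4 kcal/mol in a conductor-like polarizable continuum model of acetonitrile; the shift with the change of medium is +4.7 kcal/mol. Across the 221 steps counted in this class, the median of the shifts is +3.0 kcal/mol, and +1.4 kcal/mol to +5.1 kcal/mol is the span of eight in ten; this step, itself counted, lies within that span. When a further step of the class is taken up, to get the barrier in the conductor-like model of acetonitrile, add 3.0 kcal/mol to the one in the gas phase; the margin that goes with the estimate is 2.1 kcal/mol, the span's greatest distance from the median; the margin is on the shift alone, not on how true the continuum model is; at 2.1 kcal/mol the margin is over half of the median's 3.0 kcal/mol: the rule says which way the barrier shifts rather than how far. For the step at hand, 3.7 kcal/mol plus 3.0 kcal/mol gives 6.7 kcal/mol, beside 8.4 kcal/mol computed in the conductor-like model of acetonitrile, and that leaves 1.7 kcal/mol, inside the margin; the barrier in the gas phase, left as it is, lies 4.7 kcal/mol from the value computed in the conductor-like model of acetonitrile. This step's numbers are for its endo transition state, which lies above the exo one.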